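`COc1cccc([S@@:1](=O)[O:5][CH2:6][CH:2]=[CH2:9])c1>>COc1cccc([S:1](=O)([CH2:9][CH:2]=[CH2:6])=[O:5])c1`

`COc1ccccc1[S@@:1](=O)[O:5][CH2:6][CH:2]=[CH2:9]>>COc1ccccc1[S:1](=O)([CH2:9][CH:2]=[CH2:6])=[O:5]`

As drawn, from left to right, either reaction is a [2,3] rearrangement of an allyl sulfinate to an allyl sulfone.

Same in both: the sulfur centre, the allyl chain and every bond that changes. Each reactant has S1 carrying an aryl ring, a double-bonded oxygen without a label, and O5 on a single bond. O5 leads on to the allyl chain: C6 is the methylene carbon on O5, C2 is the middle carbon, and C9 is the terminal methylene carbon, double-bonded to C2.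

For both reactions, C9-S1 forms and C6-O5 breaks. C9-C2 drops to a single bond, C2-C6 rises to a double bond, and O5-S1 rises to a double bond. Reacting atoms to keep in mind: S1, O5, C6, C2 and C9, a ring of five atoms at the transition state.

The one changed group is the methoxy group on the aryl ring attached to S1. In the 3-methoxyphenyl member, one ring carbon stands between its carbon and the ring carbon bound to S1. In the 2-methoxyphenyl member, its carbon is directly next to that ring carbon. Either way it sits further off: on neither an atom that gains or loses a bond nor a neighbour of one.

Each product has S1 bearing the aryl ring, two double-bonded oxygens and the allyl chain, attached through C9.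

Both levels use one set of geometries, optimised at B3LYP-D3(BJ)/def2-SVP; the kind of energy and the medium stay the same throughout: electronic energy, in the gas phase; either member's barrier starts from the reactant at its lowest located minimum; gaps of 1.0 kcal/mol or less are left uncalled.

The 3-methoxyphenyl member comes to a barrier of 33.6 kcal/mol at B3LYP-D3(BJ)/def2-SVP, the 2-methoxyphenyl member to one of 34.9 kcal/mol; the gap is 1.3 kcal/mol, and the lower barrier is the 3-methoxyphenyl member's.

At ωB97M-V/def2-TZVP, the 3-methoxyphenyl member has a barrier of 34.9 kcal/mol and the 2-methoxyphenyl member one of 35.8 kcal/mol; at 0.9 kcal/mol apart the two are too close to call.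

The barriers move by +1.3 kcal/mol for the 3-methoxyphenyl member and by +0.9 kcal/mol for the 2-methoxyphenyl member between B3LYP-D3(BJ)/def2-SVP and ωB97M-V/def2-TZVP; the gap between the two, counted as the 2-methoxyphenyl member's barrier less the 3-methoxyphenyl member's, changes from +1.3 kcal/mol to +0.9 kcal/mol, by 0.4 kcal/mol.

Taking the counted pairs of the class together, 69 pairs of 54 reactions, by size, the median move is 1.2 kcal/mol for a barrier and 0.5 kcal/mol for a gap, and eight gaps of ten move by 0.9 kcal/mol or less; of the 43 pairs whose gap is called at B3LYP-D3(BJ)/def2-SVP, the order at ωB97M-V/def2-TZVP is the same in 36, the reverse in none and too close to call in 7; the class's count takes in this pair too.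

For a further pair of this class, the gap at ωB97M-V/def2-TZVP is estimated as the gap at B3LYP-D3(BJ)/def2-SVP, plus or minus 0.9 kcal/mol in eight cases of ten; a single barrier is another matter: its median move, 1.2 kcal/mol, is at least twice the gap's, 0.5 kcal/mol; none of these numbers says how accurate either level is.

With 0.4 kcal/mol, the move of this pair's gap lies within the allowance of 0.9 kcal/mol; and the order that is called at B3LYP-D3(BJ)/def2-SVP cannot be called at ωB97M-V/def2-TZVP.

How often such an estimate holds was counted on some computed cases of the class; for further cases it may hold less often.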